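`CC(=O)O/[CH:6]=[CH:3]\[O:2][CH2:1][CH:7]=[CH2:8]`

The ring to look at has six atoms: C6, C3, O2, C1, C7 and C8, in a chair at the saddle point. The reactant, `CC(=O)O/[CH:6]=[CH:3]\[O:2][CH2:1][CH:7]=[CH2:8]`, has no ring as drawn: these six atoms form an open chain, with C6 and C8 as its two unbonded ends. Walking along it: C6 carries one hydrogen and the acetoxy group, attached through that group's single-bonded oxygen, and is double-bonded to C3. C3 carries one hydrogen and is joined to the ether oxygen O2. O2 is joined to the methylene carbon C1, C1 is joined to C7, which carries one hydrogen, and C7 is double-bonded to the methylene end C8. The acetoxy group and O2 stand on the same side of the double bond between C6 and C3 as drawn. Apart from the acetoxy group, the six atoms carry hydrogen alone.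

In this step C6-C8 forms, joining the two ends of the chain, and O2-C1 breaks, cutting the chain at the ether oxygen. In the same step C3-O2 rises to a double bond, C6-C3 drops to a single bond, C1-C7 rises to a double bond and C7-C8 drops to a single bond. The product is `CC(=O)O[C@H:6]([CH2:8][CH:7]=[CH2:1])[CH:3]=[O:2]`, an isomer of the reactant. C3 and O2 are now an aldehyde group, with C3 holding its hydrogen. C6 stands next to that group, holds on to the acetoxy group and its hydrogen, and now also carries C8. C8 is a methylene carbon linking C6 to C7, and C7 is double-bonded to C1, which is now the methylene end of an allyl group on C6. With aldehyde, acetoxy, allyl and hydrogen on it, C6 is a stereocentre, drawn as one configuration; the reactant has none.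

For this reaction's class there is a card, counted over 51 reactions that we computed ourselves; as drawn, each is a Claisen-type [3,3]-sigmatropic rearrangement of an allyl vinyl or allyl aryl ether, sulfide or amine, and each has a path that joins its two ends; all of them are computed here along the path that passes through a chair-shaped saddle point, start from a 1-substituted allyl vinyl ether, and vary in the (Z) group on the end carbon of the vinyl part. A barrier counts from the minimum at the reactant end of the path; all energies are electronic, at ωB97M-V/def2-TZVP//B3LYP-D3(BJ)/def2-SVP in the gas phase. On the card the middle eight tenths of the barriers run from 29.6 kcal/mol to 32.0 kcal/mol, around a median of 31.1 kcal/mol. The card's test on itself: each member is left out in turn and given the median of the others; the mean absolute error is 0.8 kcal/mol, and 94% of the estimates lie within two kcal/mol. For this reaction the estimate, the median of the other members, is 31.2 kcal/mol. Calculated, the barrier is 29.6 kcal/mol. That lies at the lower edge of the span of the card's middle eight tenths. The estimate missed by 1.6 kcal/mol, too high; that is larger than the card's mean error of 0.8 kcal/mol. At the saddle point, for C6-C8 the card's middle eight tenths run from 2.38 Å to 2.48 Å, the card's estimate is 2.42 Å, the calculated length 2.38 Å; for O2-C1 the card's middle eight tenths run from 1.93 Å to 2.01 Å, the card's estimate is 1.98 Å, the calculated length 1.97 Å. The saddle point is central, judged by how far the bond changes have come.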